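`[H]/N=C1\C[O:8]\[C:5]1=N\[H].[CH2:7]=[CH2:9]`

The bonds at stake are C7-C5 and C9-O8, which have to be made, and C5-O8, which has to be broken, in the reaction `[H]/N=C1\C[O:8]\[C:5]1=N\[H].[CH2:7]=[CH2:9]>>[H]/N=C1\C[O:8][CH2:9][CH2:7]\[C:5]1=N\[H]`. In this step, as in every member of its class, a carbon-carbon bond forms, a carbon-oxygen bond forms, a carbon-oxygen bond breaks and a carbon-carbon double bond becomes a single bond; the members are steps that start from two molecules, all from a public data set and recomputed here. For the class it counts which bonds change and which of them share an atom, nothing else in the molecules; no member has more than 10 non-hydrogen atoms. One molecule, `[H]/N=C1\C[O:8]\[C:5]1=N\[H]`, is a four-membered ring of one oxygen and three carbons. Its oxygen, O8, is bonded to C5 and to the ring's methylene carbon. C5 is an imine carbon: it carries a doubly bonded nitrogen with one hydrogen on it, and the ring atom next to it, which also bonds to the methylene carbon, carries a nitrogen of that kind too. The two imine groups therefore stand on adjacent ring atoms. The other molecule, `[CH2:7]=[CH2:9]`, is ethene, whose two methylene ends, C7 and C9, are joined by a double bond and bear only hydrogen besides. At the saddle point the reacting atoms C5, O8, C9 and C7 form a ring of four atoms. Loss of C5-O8 opens the four-membered ring of the reactant between its oxygen and its imine carbon, and C9-C7 drops to a single bond. C7 attaches to C5, and C9 to O8. The product, `[H]/N=[C:5]1/[CH2:7][CH2:9][O:8]C/C1=N\[H]`, has a new six-membered ring of one oxygen and five carbons, in which O8 bears C9 and C5 bears C7.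
The two barriers are taken from the separated molecules; one level serves throughout, B3LYP-D3(BJ)/def2-SVP, for geometries and harmonic frequencies too; free energies are for ideal gases at 1 atm each, 298.15 K; in this class two molecules meet at the saddle point. A free energy of activation holds more than the electronic barrier: the changes in zero-point energy and thermal enthalpy, and the entropy change times minus the temperature. This step's barrier goes from 55.0 kcal/mol in electronic energy to 65.9 kcal/mol in free energy: by +10.9 kcal/mol. Two molecules become one unit at the saddle point, so free motion turns into vibration: the entropy term alone comes to +11.6 kcal/mol. 170 of this class's steps give a median correction of +12.6 kcal/mol; their middle four fifths span +9.8 kcal/mol to +14.2 kcal/mol; the step told here lies inside that range. For a further step of the class: its electronic barrier plus 12.6 kcal/mol, margin 2.8 kcal/mol: enough in at least four of five counted steps. 55.0 kcal/mol plus 12.6 kcal/mol makes 67.6 kcal/mol; computed: 65.9 kcal/mol; the gap, 1.7 kcal/mol, lies inside the margin.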